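`C=[CH:3][C@:1](C)(N)[C:8](N)=[O:2]`

Two bonds carry this step: C3-O2 forms and C1-C3 breaks. In the reactant `C=[CH:3][C@:1](C)(N)[C:8](N)=[O:2]` the vinyl carbon C3 is attached to the quaternary carbon C1, which also bears a methyl group, an amino group and the amide carbon C8. O2 is the carbonyl oxygen on C8.

Where does the vinyl group end up? In the product `C=[CH:3][O:2]/[C:8](N)=[C:1](\C)N` C3 is bound to O2, so the vinyl group has moved from carbon to oxygen across the amide carbon. In the same step C8-O2 drops to a single bond and C1-C8 rises to a double bond. The product carries an amino group at each end of that new double bond.

What shape does the passage take? The atoms involved are C1, C8, O2 and C3, and at the saddle point the reacting atoms form a ring of four atoms. This saddle point and the minima on both sides of it were optimised at B3LYP-D3(BJ)/def2-SVP; every other level named below is a single point on those structures.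

How high is the barrier, and how does the number depend on the level at which it is evaluated? A convention comes before any energy: barriers are counted from the minimum at the reactant end of the path; unless something else is named they are given in electronic energy, in the gas phase, at B3LYP-D3(BJ)/def2-SVP.

What does the dispersion term contribute by itself? In the calculation, at B3LYP-D3(BJ)/def2-SVP, in electronic energy, the D3(BJ) dispersion term moves the barrier, counted from the minimum at the reactant end of the path, by 0.9 kcal/mol, which counts as about the same.

What happens on leaving the geometry's own level? For the next level in line, going from B3LYP-D3(BJ)/def2-SVP to M06-2X/def2-TZVP//B3LYP-D3(BJ)/def2-SVP, in electronic energy in the gas phase, raises the barrier, counted from the minimum at the reactant end of the path, by 2.2 kcal/mol.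

And for the remaining level? Here going from B3LYP-D3(BJ)/def2-SVP to ωB97M-V/def2-TZVP//B3LYP-D3(BJ)/def2-SVP, in electronic energy in the gas phase, raises the barrier, counted from the minimum at the reactant end of the path, by 1.9 kcal/mol.

Which barriers stand behind these shifts? With the levels set side by side, the barrier in electronic energy above the minimum at the reactant end of the path in the gas phase, always with the saddle point and the minima on both sides as optimised at B3LYP-D3(BJ)/def2-SVP, comes to 80.9 kcal/mol at B3LYP-D3(BJ)/def2-SVP, 80.0 kcal/mol at B3LYP/def2-SVP, 83.1 kcal/mol at M06-2X/def2-TZVP and 82.8 kcal/mol at ωB97M-V/def2-TZVP.

What of the energy of the product against the reactant? At the geometry's own level the step has a reaction energy in electronic energy between the minima at the two ends of the path at B3LYP-D3(BJ)/def2-SVP in the gas phase that comes to 31.1 kcal/mol. With the dispersion term left out, the computed value is a reaction energy in electronic energy between the minima at the two ends of the path at B3LYP/def2-SVP//B3LYP-D3(BJ)/def2-SVP in the gas phase that comes to 29.3 kcal/mol. The single point that comes next yields a reaction energy in electronic energy between the minima at the two ends of the path at M06-2X/def2-TZVP//B3LYP-D3(BJ)/def2-SVP in the gas phase that comes to 30.0 kcal/mol. The remaining single point yields a reaction energy in electronic energy between the minima at the two ends of the path at ωB97M-V/def2-TZVP//B3LYP-D3(BJ)/def2-SVP in the gas phase that comes to 32.6 kcal/mol.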